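`C[Si:4](C)(C)[C@H:5]1[CH:3]=[CH:2][CH:7]=[C:6]1C(F)F>>C[Si:4](C)(C)[C@@:6]1(C(F)F)[CH:5]=[CH:3][CH:2]=[CH:7]1`

`C[Si:4](C)(C)[C@@H:5]1[CH:3]=[CH:2][CH:7]=[C:6]1c1ccco1>>C[Si:4](C)(C)[C@:6]1(c2ccco2)[CH:5]=[CH:3][CH:2]=[CH:7]1`

Read from left to right, both reactions drawn here are of one class: each is a [1,5]-sigmatropic shift of a silyl group around a cyclopentadiene ring.

Single change between the two structures: the group on C6. The difluoromethyl member has a difluoromethyl group there, the 2-furyl member a furan ring bound through the carbon next to its oxygen. The rest of the two drawings is identical, apart from mirrored stereo marks, which do not affect the barriers. Each reactant is a cyclopentadiene, a ring of five carbons. Going round the ring: C5, C3, C2, C7, C6. C5 is the saturated ring carbon; it holds a hydrogen and the trimethylsilyl group, whose silicon is Si4. The drawn ring double bonds are C2-C3 and C6-C7. In both reactions Si4-C6 forms and Si4-C5 breaks, so the silyl group ends up on the neighbouring ring carbon. In the ring, C5-C3 rises to a double bond and C7-C2 rises to a double bond, while C6-C7 drops to a single bond and C2-C3 drops to a single bond. The varied group sits directly on C6, the atom that gains the bond to Si4, and next to C5, the atom that loses it. Each product is again a cyclopentadiene: C6 is now the saturated ring carbon, holding Si4 and the varied group, and C5 keeps its hydrogen as a carbon of a ring double bond.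

Gaps of 1.0 kcal/mol or less are left uncalled; no structure is optimised anew for the other kind of energy: geometries and harmonic frequencies are those of B3LYP-D3(BJ)/def2-SVP; the two barriers have one kind of zero: the reactant at its lowest located minimum; the level and the medium stay the same throughout: B3LYP-D3(BJ)/def2-SVP, in the gas phase; 298.15 K and 1 atm, ideal gas, are the conditions of the free energies.

In electronic energy the barrier is 16.4 kcal/mol for the difluoromethyl member and 17.4 kcal/mol for the 2-furyl member; the gap, 1.0 kcal/mol, is too close to call.

The barriers in free energy are 17.5 kcal/mol for the difluoromethyl member and 18.6 kcal/mol for the 2-furyl member: the two lie 1.1 kcal/mol apart, and the difluoromethyl member has the lower barrier.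

The barriers move by +1.1 kcal/mol for the difluoromethyl member and by +1.2 kcal/mol for the 2-furyl member between electronic energy and free energy; taken as the 2-furyl member's barrier less the difluoromethyl member's, the gap is +1.0 kcal/mol in electronic energy and +1.1 kcal/mol in free energy, a move of 0.1 kcal/mol.

For the 132 pairs counted in this class, which 107 reactions make up, a single barrier moves by a median of 0.5 kcal/mol, the gap of a pair by a median of 0.3 kcal/mol, signs left aside; eight of ten gaps keep within 0.6 kcal/mol; 98 of the pairs have a gap that is called in electronic energy: in free energy the order is kept in 93 of these, turned round in none and too close to call in 5; this pair is among those counted.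

If a further pair of this class is in question, carry the gap over from electronic energy to free energy unchanged and allow 0.6 kcal/mol, which covers eight cases of ten; a barrier by itself moves by 0.5 kcal/mol in the median, more than a gap (0.3 kcal/mol) but less than twice as far; how true the harmonic treatment is lies outside these numbers.

The gap of this pair moves by 0.1 kcal/mol, which lies within the 0.6 kcal/mol of eight in ten; in electronic energy the two are too close to call; in free energy the difluoromethyl member has the lower barrier.

How often such an estimate holds was counted on some computed cases of the class; for further cases it may hold less often.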